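`COc1ccc(/[CH:5]=[N+:8](/C)[O-:1])cc1.C1[CH:7]=[CH:6]1>>COc1ccc([C@@H:5]2[N:8](C)[O:1][C@H:6]3C[C@@H:7]23)cc1`

`C/[CH:5]=[N+:8](/C)[O-:1].C1[CH:7]=[CH:6]1>>C[C@@H:5]1[N:8](C)[O:1][C@H:6]2C[C@@H:7]12`

One class holds both reactions shown: taken from left to right as drawn, either one is a 1,3-dipolar cycloaddition of a nitrone to an alkene.

The single change between the two structures is the group on C5: a 4-methoxyphenyl ring in the 4-methoxyphenyl member, a methyl group in the methyl member. On the left-hand side of each reaction stand two molecules. One is the nitrone, a chain of C5, N8 and O1, with a double bond C5-N8, a positive formal charge on N8 and a negative formal charge on O1. The other is cyclopropene, a three-membered ring of C6, C7 and a methylene carbon, with a double bond C7-C6. On the right-hand side of each reaction stands one molecule, and the formal charges are gone. It has two bonds that the left-hand side lacks: the new bond C5-C7 and the new bond O1-C6. C5-N8 drops to a single bond, and C7-C6 drops to a single bond. No link between two atoms is lost outright. The new bonds close a five-membered ring of C5, N8, O1, C6 and C7, which shares the C7-C6 edge with the three-membered ring. The changed group stands on C5 on both sides. C5 is itself one of the atoms whose bonds change: on the left-hand side it is the carbon end of the double bond to N8, and on the right-hand side it is a ring carbon bonded to C7 and N8.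

The four reaction energies are electronic energies, computed at B3LYP-D3(BJ)/def2-SVP; reaction energies are ranked with their signs, the more negative being the lower, and not ranked at 1.0 kcal/mol or less apart; right-hand side less left-hand side, taken between the separate, relaxed molecules of the two sides: that is either member's reaction energy; the same structures, those optimised in the gas phase, are used in both media. In the gas phase the reaction energy of the 4-methoxyphenyl member is -48.4 kcal/mol and that of the methyl member -52.1 kcal/mol: the methyl member is lower in reaction energy by 3.7 kcal/mol. Taken in a conductor-like polarizable continuum model of acetonitrile, the reaction energy is -44.6 kcal/mol in the 4-methoxyphenyl member's case and -48.2 kcal/mol in the methyl member's: a difference of 3.6 kcal/mol, and the methyl member lies lower. On paper, the methyl member's reaction forwards and the 4-methoxyphenyl member's backwards add up to an exchange, whose energy is the methyl member's reaction energy less the 4-methoxyphenyl member's. The 4-methoxyphenyl member's reaction energy shifts by +3.8 kcal/mol between the gas phase and the conductor-like model of acetonitrile; the methyl member's shifts by +3.9 kcal/mol; the difference between the two changes by 0.1 kcal/mol, from -3.7 kcal/mol to -3.6 kcal/mol. The count for this class covers 286 pairs built from 353 reactions: one reaction energy shifts by 3.9 kcal/mol and a pair's difference by 0.7 kcal/mol (median sizes); in eight pairs out of ten the difference changes by 1.4 kcal/mol at most; a lower member can be named in the gas phase in 195 pairs: in the conductor-like model of acetonitrile the same member is lower in 161, the other in none, and the call is too close in 34; this pair was itself counted. If a further pair from the class is to be judged, the difference in the conductor-like model of acetonitrile can be put equal to the one in the gas phase, a rule that is off by 1.4 kcal/mol or less eight times out of ten; of the 195 ranked pairs the ranking survives in 161; the 0.7 kcal/mol of a difference compares with 3.9 kcal/mol for a reaction energy on its own: at least double; whether the continuum model is right in itself, these counts do not say. In this pair the difference changes by 0.1 kcal/mol, within the rule's 1.4 kcal/mol; the methyl member stays the lower member, in the gas phase and in the conductor-like model of acetonitrile.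

How often such an estimate holds was counted on some computed cases of the class; for further cases it may hold less often.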